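How high is the barrier of the step below at two levels of theory, does this step go with its class, and what is to be allowed for on a next step of that class? In `COC(=O)[C:4](/[CH:9]=[N:5]/c1cc(F)cc(F)c1)=[N+:1]=[N-:3]>>COC(=O)[c:4]1[cH:9][n:5](-c2cc(F)cc(F)c2)[n:3][n:1]1`, C4 carries the methyl ester group and is joined to C9 and, by a double bond, to N1. C9 carries one hydrogen. N5 carries a difluorophenyl group, with its two fluorine atoms meta to N5. The step drawn here, read from left to right, is a ring closure of an alpha-diazoimine to a 1,2,3-triazole.

The reactant is an open chain that holds two units joined through C9-C4. One is a diazo group, in which C4 is double-bonded to N1 and N1 to N3, with a formal positive charge on N1 and a formal negative charge on N3. The other is an imine, in which C9 is double-bonded to N5. N3 is the terminal atom of the diazo group and N5 is the imine nitrogen, and these two atoms share no bond in the reactant. The chain N3, N1, C4, C9, N5 has five atoms, with N3 and N5 as its ends. The new bond N5-N3 forms between those ends and closes the chain. C9-C4, drawn single in the reactant, gains double-bond character. N5-C9 drops to a single bond, and so does C4-N1.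

The product holds a five-membered ring of two carbon atoms and three nitrogen atoms, and it carries no formal charges. N3 now has N5 as a neighbour, and N5 bears its aryl group as a ring atom.

On geometries from B3LYP-D3(BJ)/def2-SVP throughout: electronic energies in the gas phase, with barriers from the reactant at its lowest located minimum. The barrier of this step: 12.7 kcal/mol at M06-2X/def2-TZVP; 10.3 kcal/mol at ωB97M-V/def2-TZVP; the move, -2.4 kcal/mol. Over 65 steps of the class, computed alike, that change has a median of -2.4 kcal/mol; its middle eight tenths run from -3.0 kcal/mol to -1.9 kcal/mol: this step lies inside that span. The barrier at M06-2X/def2-TZVP with the class's median added came within 0.6 kcal/mol of the barrier at ωB97M-V/def2-TZVP in eight of ten or more of these steps: allow for as much on a next step of the class. For this step too the sum came within the allowance: 10.3 kcal/mol, 0.0 kcal/mol from its barrier at ωB97M-V/def2-TZVP; without the median added the miss is 2.4 kcal/mol; this step is one of the 65 steps counted.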